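What sits at the reacting atoms? On one side stands `[CH2:10]=[CH2:2]`, whose carbons C10 and C2 carry hydrogens and nothing else. On the other side stands `[O:9]=[C:8]([O:4][OH:5])c1ccc(F)cc1`. There O5 holds H5 and is joined to O4, and O4 is joined to the carbonyl carbon C8. That carbon also bears O9 and a benzene ring with a fluorine para to it. The full change as drawn is `[CH2:10]=[CH2:2].Fc1ccc([C:8](=[O:9])[O:4][OH:5])cc1>>[CH2:10]1[CH2:2][O:5]1.Fc1ccc([C:8]([OH:9])=[O:4])cc1`.

As drawn, from left to right, this step is an epoxidation of an alkene by a peracid (the Prilezhaev reaction).

What has to change? C10-O5 and C2-O5 form, O5-O4 and O5-H5 break, and H5-O9 forms. C10-C2 drops to a single bond, O4-C8 rises to a double bond and C8-O9 drops to a single bond.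

How high should the climb be? The forecaster reasoned that the alkene pi bond would push into the antibonding orbital of O5-O4 in one concerted step. The forecaster reasoned that ethylene would be a poor nucleophile without alkyl groups to raise its pi orbital. It thought the barrier would sit at the high end for this kind of step. The forecaster judged that the fluorine would make a slightly better oxygen donor and would lower the barrier a little.

And how much energy should come free? The forecaster reasoned that a weak oxygen-oxygen bond and a pi bond would be traded for new carbon-oxygen bonds and a conjugated acid. The three-membered ring was expected to eat some of that gain. The forecaster expected the step to run strongly downhill all the same, with the aryl acid a particularly stable partner.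

What does the word barrier refer to here? Unless the sentence names something else, read every energy as electronic energy at ωB97M-V/def2-TZVP on geometries from B3LYP-D3(BJ)/def2-SVP in the gas phase and every barrier as measured from the separated molecules.

How high, then, is the saddle point? The step faces a 24.8 kcal/mol barrier at ωB97M-V/def2-TZVP//B3LYP-D3(BJ)/def2-SVP in the gas phase, in electronic energy, above the separated molecules. The blind forecast of 16.0 kcal/mol for the barrier in electronic energy above the separated molecules at ωB97M-V/def2-TZVP//B3LYP-D3(BJ)/def2-SVP in the gas phase proved 8.8 kcal/mol too low.

How much does that figure depend on the method? With the saddle point and the minima on both sides kept as optimised at B3LYP-D3(BJ)/def2-SVP, the barrier in electronic energy above the separated molecules in the gas phase comes to 14.9 kcal/mol at B3LYP-D3(BJ)/def2-SVP, 15.4 kcal/mol at B3LYP/6-31G(d), 27.0 kcal/mol at M06-2X/6-311+G(d,p), 18.0 kcal/mol at PBE0-D3(BJ)/def2-SVP and 24.8 kcal/mol at ωB97M-V/def2-TZVP.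

What does each level do when held against the geometry's own? Take one comparison: set against B3LYP-D3(BJ)/def2-SVP, B3LYP/6-31G(d)//B3LYP-D3(BJ)/def2-SVP moves the barrier, counted from the separated molecules, by 0.5 kcal/mol: the two values count as about the same; both barriers are in electronic energy in the gas phase. Next, set against B3LYP-D3(BJ)/def2-SVP, PBE0-D3(BJ)/def2-SVP//B3LYP-D3(BJ)/def2-SVP raises the barrier, counted from the separated molecules, by 3.1 kcal/mol; both barriers are in electronic energy in the gas phase. And for the third, set against B3LYP-D3(BJ)/def2-SVP, M06-2X/6-311+G(d,p)//B3LYP-D3(BJ)/def2-SVP raises the barrier, counted from the separated molecules, by 12.1 kcal/mol; both barriers are in electronic energy in the gas phase.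

What of the surrounding medium? Going from the gas phase to a conductor-like polarizable continuum model of toluene at B3LYP-D3(BJ)/def2-SVP, in electronic energy, lowers the barrier, counted from the separated molecules, by 1.3 kcal/mol, and going from the gas phase to the SMD (solvation model based on density) continuum model of toluene at B3LYP-D3(BJ)/def2-SVP, in electronic energy, lowers the barrier, counted from the separated molecules, by 1.1 kcal/mol. For the polar case, going from the gas phase to a conductor-like polarizable continuum model of acetonitrile at B3LYP-D3(BJ)/def2-SVP, in electronic energy, lowers the barrier, counted from the separated molecules, by 2.6 kcal/mol, and going from the gas phase to the SMD (solvation model based on density) continuum model of acetonitrile at B3LYP-D3(BJ)/def2-SVP, in electronic energy, lowers the barrier, counted from the separated molecules, by 2.3 kcal/mol.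

Where does the step lead? The step comes with a -48.7 kcal/mol reaction energy at ωB97M-V/def2-TZVP//B3LYP-D3(BJ)/def2-SVP in the gas phase, in electronic energy, between the separate, relaxed molecules of the two sides. The blind forecast of -50.0 kcal/mol for the reaction energy in electronic energy between the separate, relaxed molecules of the two sides at ωB97M-V/def2-TZVP//B3LYP-D3(BJ)/def2-SVP in the gas phase proved 1.3 kcal/mol too low, which counts as a hit. Its path has a -56.9 kcal/mol reaction energy at ωB97M-V/def2-TZVP//B3LYP-D3(BJ)/def2-SVP in the gas phase, in electronic energy, between the minima at the two ends of the path. That path also carries a -58.3 kcal/mol reaction energy at B3LYP-D3(BJ)/def2-SVP in the gas phase, in electronic energy, between the minima at the two ends of the path.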